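`C[Si](C)(C)Oc1cccc(-[c:6]2[n:1][s:7][c:4](=O)[o:5]2)c1`

Aryl group on C6, carbonyl oxygen on C4, nothing at all on N1 or S7: that is what sits at the reacting atoms in `C[Si](C)(C)Oc1cccc(-[c:6]2[n:1][s:7][c:4](=O)[o:5]2)c1>>C[Si](C)(C)Oc1cccc([C:6]#[N+:1][S-:7])c1.O=[C:4]=[O:5]`. As drawn, from left to right, this step is a loss of carbon dioxide from a 1,3,4-oxathiazol-2-one to a nitrile sulfide.

The heterocycle is a five-membered ring. Going round it by label: C6 to N1, N1 to S7, S7 to C4, C4 to O5, and O5 back to C6. C6 lies between N1 and O5 and carries the ring's one substituent. C4 lies between S7 and O5 and is the carbonyl carbon, with a double bond to its exocyclic oxygen. The aryl group is a benzene ring with a trimethylsilyloxy group meta to the carbon attached to C6, and silicon carries three methyl groups. This whole part is drawn the same on both sides of the arrow.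

Two bonds break, both in the ring: C6-O5 and S7-C4. No bond forms between atoms that were unbonded in the reactant. The two cuts split the ring into two fragments. One is C4 with O5 and the carbonyl oxygen, and the other is C6, N1 and S7, attached to the aryl group. C4-O5 rises to a double bond, so C4 now has two double bonds to oxygen, and that fragment is carbon dioxide. In the other fragment, C6-N1 is drawn as a triple bond. N1 bears a formal positive charge, and S7, now terminal, bears a formal negative charge.

On geometries from B3LYP-D3(BJ)/def2-SVP throughout: electronic energies in the gas phase, with barriers from the reactant at its lowest located minimum. +7.4 kcal/mol: by so much this step's barrier moves from B3LYP-D3(BJ)/def2-SVP, 32.6 kcal/mol, to ωB97M-V/def2-TZVP, 40.0 kcal/mol. In its class, 97 steps computed alike, the same change comes to +7.5 kcal/mol in the median and to between +6.5 kcal/mol and +8.0 kcal/mol in eight of ten: this step lies inside that span. The barrier at B3LYP-D3(BJ)/def2-SVP with the class's median added came within 1.0 kcal/mol of the barrier at ωB97M-V/def2-TZVP in eight of ten or more of these steps: allow for as much on a next step of the class. For this step too the sum came within the allowance: 40.1 kcal/mol, 0.1 kcal/mol from its barrier at ωB97M-V/def2-TZVP.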